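The forecaster could see two drawn molecules, the product, the list of bonds that change, and the method that was to be used. No energy, no length and no bond order of the calculation lay before it.

What do the structures show? To name the two molecules, partner A is `[O-:8][N+:4]#[C:5]C(F)(F)F`, which bears N4, C5 and O8, and partner B is `O=C1[CH:9]=[CH:3]C(=O)C(Cl)=C1`, which bears C3 and C9. In partner A a trifluoromethyl group sits on C5, C5 is drawn with a triple bond to N4, and N4 carries O8, with a formal positive charge on nitrogen and a formal negative charge on oxygen. Partner B is a six-membered ring with two carbonyl groups and two ring double bonds. One double bond carries a chlorine. The other is C3-C9, and each of its carbons bears a hydrogen. In the product `O=C1C(Cl)=CC(=O)[C@H:9]2[O:8][N:4]=[C:5](C(F)(F)F)[C@@H:3]12` a new five-membered ring is fused to the six-membered one. C5-C3 forms and O8-C9 forms, C3-C9 drops to a single bond, and C5-N4 drops to a double bond.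

How high should the barrier be? The forecaster reasoned that the trifluoromethyl group makes partner A electron-poor. It reasoned that the two carbonyl groups make partner B electron-poor as well. The forecaster concluded that the orbitals of two such partners should pair less well than in a routine case, so the barrier should come out somewhat raised. It thought that the ring double bonds of partner B would still react readily, which should keep the barrier moderate.

How long should the two new bonds be at the saddle point? The forecaster reasoned that the carbon end of partner A carries the larger coefficient, so the new carbon-carbon bond should be the shorter one. The carbon-carbon distance was expected at an ordinary value for a forming bond of that kind, and the carbon-oxygen distance was expected to be longer.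

Where along the way should the saddle point lie? The forecaster argued from a moderate barrier and a stable fused product that the transition state should be central.

Now to the optimised saddle point. The five reacting atoms C3, C5, N4, O8 and C9 form a ring there, the path runs in one stage, and the structure has a single imaginary frequency of 379i cm-1.

The carbon-carbon contact comes out as C5-C3 at 2.17 Å at the transition state. The forecast of 2.20 Å for C5-C3 came out 0.03 Å too long, which counts as a hit.

For the contact of oxygen with carbon the saddle point has O8-C9 at 2.35 Å. On this second distance, the forecast of 2.42 Å for O8-C9 came out 0.07 Å too long, which counts as a hit.

The energies need a convention: barriers are counted from the complex of the two partners; unless something else is named they are given in free energy (low modes after Grimme, 1 atm), in the gas phase, at ωB97M-V/def2-TZVP//B3LYP-D3(BJ)/def2-SVP. The climb to the saddle point is found as a 16.7 kcal/mol barrier in free energy (low modes after Grimme, 1 atm) above the complex of the two partners at ωB97M-V/def2-TZVP//B3LYP-D3(BJ)/def2-SVP in the gas phase. As for that height, the blind forecast of 20.0 kcal/mol for the barrier in free energy (low modes after Grimme, 1 atm) above the complex of the two partners at ωB97M-V/def2-TZVP//B3LYP-D3(BJ)/def2-SVP in the gas phase came out 3.3 kcal/mol too high. The whole step comes with a -35.4 kcal/mol reaction energy in free energy (low modes after Grimme, 1 atm) between the minima at the two ends of the path at ωB97M-V/def2-TZVP//B3LYP-D3(BJ)/def2-SVP in the gas phase.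

How far have the bonds come at the top? A word on definitions: charges are IAO charges and bond orders are Wiberg bond orders in the IAO basis, at B3LYP-D3(BJ)/def2-SVP. By that count C5-C3 has covered 32% of the way to its product bond order at the transition state, and O8-C9 has covered 23% of the way to its product bond order. On average the two forming bonds stand at 28% of their change in bond order. Concerning the place of the saddle point on the path, the blind forecast that the transition state would be central does not hold: this is an early transition state.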